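`F[C:6]([CH:7]=[CH2:5])=[CH2:1].O=C1CC[CH:8]=[C:9]1Br`

Exam question: what does replacing the fluoro group on C6 of the diene by a trifluoromethyl group do to the ring-forming step with the bromo ketone?

The two dienes, `[CH2:5]=[CH:7][C:6](=[CH2:1])F` and `[CH2:5]=[CH:7][C:6](=[CH2:1])C(F)(F)F`, carry the varied group on C6, an inner carbon of the diene, bonded to the methylene end C1 and to C7. The other methylene end, C5, is bonded to C7. The partner in both reactions is `O=C1CC[CH:8]=[C:9]1Br`, a five-membered ring ketone. Its alkene carbon C9 bears bromine and stands beside the carbonyl group, and its other alkene carbon, C8, bears a hydrogen. The drawn product tells which bonds have to change. C5-C8 and C1-C9 form, closing a new ring of six atoms. C6-C1, C5-C7 and C8-C9 drop to single bonds, and C7-C6 rises to a double bond. The varied group therefore sits on an atom that forms no new bond to the partner and yet changes two bond orders. It stands directly next to C1, one end of a forming bond, and two bonds away from C5, an end of the other.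

Does the exchange alter the barrier, and in which direction? Does C1-C9, the forming bond beside the group, differ between the two members at the transition state? And C5-C8, at the other end of the diene? Where does each reaction end?

What follows is electronic energy at ωB97M-V/def2-TZVP on geometries from B3LYP-D3(BJ)/def2-SVP in the gas phase wherever nothing else is named, with each barrier counted from the separated molecules. For the barrier itself, going from the fluoro member to the trifluoromethyl member lowers the barrier in electronic energy above the separated molecules at ωB97M-V/def2-TZVP//B3LYP-D3(BJ)/def2-SVP in the gas phase by 2.5 kcal/mol, from 23.4 kcal/mol to 20.9 kcal/mol.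

Each member passes through an exo transition state in which the reacting atoms form a ring of six atoms. By bond order is meant the Wiberg bond order in the IAO basis, at B3LYP-D3(BJ)/def2-SVP. Along the reaction path, the transition state is early in both members. How far have C1-C9 and C5-C8 each come? Set side by side, the two members are about the same in the mean share of their change in bond order that the two forming bonds have made, the share of its change in bond order that C5-C8 has made, the share of its change in bond order that C1-C9 has made and the synchronicity, all at the transition state. Within the fluoro member, C5-C8 is further along than C1-C9 at the transition state of the fluoro member.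

The step ends at the fused bicyclic bromo ketones `O=C1CC[C@@H:8]2[CH2:5][CH:7]=[C:6](F)[CH2:1][C@:9]12Br` and `O=C1CC[C@@H:8]2[CH2:5][CH:7]=[C:6](C(F)(F)F)[CH2:1][C@:9]12Br`, with the varied group on the new double bond C7-C6. For the reaction energies, the reaction energy in electronic energy between the separate, relaxed molecules of the two sides at ωB97M-V/def2-TZVP//B3LYP-D3(BJ)/def2-SVP in the gas phase for the trifluoromethyl member, -46.9 kcal/mol, is lower than that for the fluoro member, -44.0 kcal/mol. Returning to the barriers, the barrier in electronic energy above the separated molecules at B3LYP-D3(BJ)/def2-SVP in the gas phase for the trifluoromethyl member, 14.2 kcal/mol, is lower than that for the fluoro member, 16.8 kcal/mol.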